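Two molecules meet here, and their frontier orbitals are the place to begin: partner A is `[CH2:5]=[N+:9]1[N-:3]C(=O)CC1(C)C`, which bears N3, C5 and N9, and partner B is `[CH2:4]=[O:7]`, which bears C4 and O7. The calculation has the HOMO of partner A at -6.1 eV at B3LYP-D3(BJ)/def2-SVP and the LUMO of partner A at -1.5 eV at B3LYP-D3(BJ)/def2-SVP. Next to them stand the HOMO of partner B at -7.4 eV at B3LYP-D3(BJ)/def2-SVP and the LUMO of partner B at -1.3 eV at B3LYP-D3(BJ)/def2-SVP.

Which occupied orbital lies closest to an empty orbital of the other partner? The gap from the HOMO of partner B to the LUMO of partner A at B3LYP-D3(BJ)/def2-SVP, 5.9 eV, is larger than the gap from the HOMO of partner A to the LUMO of partner B at B3LYP-D3(BJ)/def2-SVP, 4.8 eV.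

What do these orbitals have to accomplish? The drawn reaction is `CC1(C)CC(=O)[N-:3][N+:9]1=[CH2:5].[CH2:4]=[O:7]>>CC1(C)CC(=O)[N:3]2[N:9]1[CH2:5][O:7][CH2:4]2`.

The step drawn here, read from left to right, is a 1,3-dipolar cycloaddition of an azomethine imine to a carbonyl group.

Which bonds change in the drawing? Two bonds have to form, C5-O7 and N3-C4. C5-N9 drops to a single bond, and O7-C4 drops to a single bond. In partner A, N3 carries the negative formal charge and stands next to the carbonyl carbon of the ring. N9 carries the positive formal charge and stands next to the ring carbon with the two methyl groups. The drawn product holds two five-membered rings and no formal charges.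

What does the structure look like at the top of the path? The optimised saddle point has a single imaginary frequency of 405i cm-1 and lengths of 2.07 Å for C5-O7 and 1.86 Å for N3-C4 at the transition state. For comparison, the finished bonds show C5-O7 measuring 1.42 Å at the product end of the path and N3-C4 measuring 1.46 Å.

How far have the bonds changed at that point? Here, by bond order is meant the Wiberg bond order in the IAO basis, by charge the IAO charge, at B3LYP-D3(BJ)/def2-SVP. The new contacts carry a C5-O7 bond order of 0.31 at the transition state and an N3-C4 bond order of 0.53. The two bonds drawn double in the partners show a C5-N9 bond order of 1.48 and an O7-C4 bond order of 1.43. In terms of progress, C5-O7 has made 31% of its change in bond order, and N3-C4 has made 51% of its change in bond order. The two forming bonds have made 41% of their change in bond order on average.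

Where between the two ends does this structure lie? The saddle point is central, and the path has a single stage.

Which way do electrons move on the way up? In partner A, the calculation pairs -0.35 e on N3 at the reactant end of the path with -0.25 e on N3 at the transition state. In partner B, the corresponding pair is -0.41 e on O7 at the reactant end of the path and -0.51 e on O7 at the transition state.

How high is the climb? Unless something else is named, barriers are counted from the separated molecules and given in enthalpy, in the gas phase, at ωB97M-V/def2-TZVP//B3LYP-D3(BJ)/def2-SVP. The calculation arrives at a 1.9 kcal/mol barrier at ωB97M-V/def2-TZVP//B3LYP-D3(BJ)/def2-SVP in the gas phase, in enthalpy, above the separated molecules. The two partners also meet in a complex, and from that point the path has a 9.0 kcal/mol barrier at ωB97M-V/def2-TZVP//B3LYP-D3(BJ)/def2-SVP in the gas phase, in enthalpy, above the complex of the two partners.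

Where does the step end? Its end point comes with a -28.4 kcal/mol reaction energy at ωB97M-V/def2-TZVP//B3LYP-D3(BJ)/def2-SVP in the gas phase, in enthalpy, between the separate, relaxed molecules of the two sides.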